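As drawn in `Cl[C:7]#[N+:1][N-:8]c1ccccc1.c1cc([C:9]#[CH:5])ccn1>>Cl[c:7]1[n:1][n:8](-c2ccccc2)[c:9](-c2ccncc2)[cH:5]1`, a chlorine atom sits on C7 and a phenyl group on N8, the two ends of a chain of three atoms, while a pyridine ring sits on C9 and a hydrogen atom on C5. The first molecule is neutral overall: a triple bond joins C7 to N1, N1 carries a formal positive charge, and N8 carries a formal negative charge. The second molecule is an ethynylpyridine, in which a triple bond joins C9 to the terminal carbon C5, and C9 is attached to the ring carbon opposite the pyridine nitrogen. Two bonds form in this step: C7-C5 forms between the chlorine-bearing carbon and the terminal carbon, and N8-C9 forms between the phenyl-bearing nitrogen and the pyridine-bearing carbon. No bond breaks as drawn: C7-N1 and C5-C9, each triple in its reactant, are each a double bond in the product. The new ring has five atoms, C7, N1, N8, C9 and C5, and the formal charges on N1 and N8 are gone.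

31 reactions that we have computed ourselves make up a card (the numbers of one class's reactions, counted together) of this reaction's class: each is, as drawn, a 1,3-dipolar cycloaddition of a nitrile imine to an alkyne; without exception they pair a nitrile imine with a terminal alkyne; where a reaction has more than one path, the card counts the one that bonds the substituted carbon of the alkyne to the nitrogen end of the dipole; their size: 17 to 23 non-hydrogen atoms in all. All energies here are electronic, at ωB97M-V/def2-TZVP//B3LYP-D3(BJ)/def2-SVP in the gas phase, and a barrier is measured from the separated molecules. Half of the card's barriers lie under 3.2 kcal/mol, half over it; the middle eight tenths reach from 1.7 kcal/mol to 7.0 kcal/mol. As an estimate for a member left out, the median of the others has a mean absolute error of 2.1 kcal/mol; for 55% of the members it lies within two kcal/mol. For this reaction the estimate, the median of the other members, is 3.5 kcal/mol. This reaction's calculated barrier is 1.7 kcal/mol. Held against the range that eight in ten of the card's barriers fill, this barrier lies at its lower edge, within 0.1 kcal/mol of that end. By 1.8 kcal/mol the estimate is too high: a miss about as large as the card's mean error, 2.1 kcal/mol. At the saddle point, in eight of ten of the card's reactions C7-C5 measures between 2.26 Å and 2.34 Å; the card's estimate is 2.30 Å, the calculated length 2.32 Å; in eight of ten of the card's reactions N8-C9 measures between 2.55 Å and 2.81 Å; the card's estimate is 2.67 Å, the calculated length 2.77 Å.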